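A: Take the reactant as drawn, `c1cn[cH:6][n:10]c1`. It is a six-membered ring with two nitrogens. C6 sits between them and carries H6, and N10 is one of its two ring neighbours.

B: And N10 has no hydrogen in the reactant. What are the two channels?

A: Channel 1 is `c1cn[cH:6][n:10]c1>>C1=C[NH:10][C-:6]=[N+]=C1`. C6-H6 breaks and N10-H6 forms. In the product `[C-:6]1=[N+]=CC=C[NH:10]1` the ring is kept, C6 is drawn with a negative formal charge, and the other nitrogen next to it is drawn with a positive one.

B: Channel 2 leaves every hydrogen where it is?

A: Yes. It is `[n:10]1[cH:6][n:9][cH:7][cH:3][cH:8]1>>[N:10]1=[CH:8][CH:3]2[CH:6]1[N:9]=[CH:7]2`. C3 stands opposite C6 in the ring, and C3-C6 forms. The product `C1=NC2N=CC12` has two four-membered rings that share the new bond, each with one carbon-nitrogen double bond as drawn.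

B: What would one say from the structures alone?

A: A forecaster reasoned that the hydrogen shift would be costly, with H6 bridging two atoms and the ring giving up its stabilisation. It thought that the two nitrogens beside C6 should steady the lone pair emerging there, and that N10 should accept the hydrogen readily. For the closure the forecaster pictured a sharply folded ring and a product expected to lie very high, and it thought that the nitrogens would give no relief. The forecaster expected that channel 1 would have the lower barrier, by a clear margin.

B: Before any energy, name the convention.

A: Here it is: what follows is electronic energy at ωB97X-D3/def2-TZVP in the gas phase wherever nothing else is named, with each barrier counted from the reactant as the data set optimised it. The energies at ωB97X-D3/def2-TZVP are those of the data set of Grambow, Pattanaik and Green; the set checked for each saddle point that the motion of the imaginary mode fits the bonds that change and reports no path followed down from any of them; bond orders, charges and any energy named at B3LYP-D3(BJ)/def2-SVP are ours, on the data set's geometries.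

B: Which barrier, then?

A: On the two barriers, the blind forecast that channel 1 would have the lower barrier does not hold: the barrier in electronic energy at ωB97X-D3/def2-TZVP in the gas phase (above the reactant as the data set optimised it) on channel 2, 85.7 kcal/mol, is lower than that on channel 1, 93.5 kcal/mol.

B: And the size of the gap?

A: The blind forecast of 12.0 kcal/mol for the gap by which channel 1 would lie below the other, both barriers taken in electronic energy at ωB97X-D3/def2-TZVP in the gas phase (above the reactant as the data set optimised it), came out 19.8 kcal/mol too large.

B: Give me the difference plainly.

A: In the calculation the barrier in electronic energy at ωB97X-D3/def2-TZVP in the gas phase (above the reactant as the data set optimised it) of channel 2 lies 7.8 kcal/mol below that of channel 1. No winner is named among these channels: the data set holds further channels from this reactant that are not told here.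

B: What of the two product sides?

A: Set side by side, the reaction energy in electronic energy at ωB97X-D3/def2-TZVP in the gas phase (between the two sides as the data set optimised them) on channel 1, 50.0 kcal/mol, is lower than that on channel 2, 70.5 kcal/mol.

B: Now the saddle points. What do you mean by bond order and charge?

A: Throughout, by bond order is meant the Wiberg bond order in the IAO basis, by charge the IAO charge, at B3LYP-D3(BJ)/def2-SVP on the data set's geometries. On where each saddle point stands, the transition state is central in both channels.

B: How far have the two bonds of the hydrogen shift changed?

A: Counted over both, the two forming and breaking bonds have made 53% of their change in bond order on average at the transition state of channel 1. The same picture has a synchronicity of 0.94 at the transition state of channel 1.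

B: And the charges on the three atoms involved?

A: The computed structure shows H6 with a charge of 0.33 e at the transition state of channel 1, C6 with a charge of -0.09 e and N10 with a charge of -0.29 e.

B: The two carbons that close the bond in the other channel?

A: There the analysis finds C3 with a charge of -0.32 e at the transition state of channel 2 and C6 with a charge of 0.27 e.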